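The forecaster saw the structures, the bonds that change, the level, the medium and what was asked. It saw no number of the calculation.

The step as drawn is `O=[C:5]1[C@H:9]2[CH:1]=[C:6](Cl)[C@@H:8]([O:7]1)[CH:3]=[C:4]2c1cccs1>>O=[C:5]=[O:7].Cl[c:6]1[cH:1][cH:9][c:4](-c2cccs2)[cH:3][cH:8]1`. The step drawn here, read from left to right, is a retro-Diels-Alder loss of carbon dioxide from the bicyclic adduct of a 2-pyrone and an alkyne.

In the reactant, C5 carries the carbonyl oxygen and is joined to C9 and to the ring oxygen O7, and O7 is joined to C8. The six carbons C1, C6, C8, C3, C4 and C9 make up a ring. Its two drawn double bonds join C1 to C6 and C4 to C3. Chlorine sits on C6 and the thienyl group on C4. C9-C5 and C8-O7 break, the bridge leaves as `O=C=O`, and the six carbons stay behind as the benzene ring of `Clc1ccc(-c2cccs2)cc1`.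

How high should the barrier be? The forecaster reasoned that the new benzene ring and the good leaving fragment would ease the climb. Two bonds breaking in the same step should still cost energy.

Where on the path should the saddle point lie? The forecaster reasoned that the benzene ring and the carbon dioxide would appear only after the bonds had largely broken. A central transition state should then follow.

How far should each bridge bond be stretched there? The forecaster judged the carbon-oxygen bond to be the weaker of the two. It reasoned that cleavage of C8-O7 would leave negative charge on O7 and positive character on C8. It expected the neighbouring carbonyl to stabilize that charge. The forecaster judged C9-C5 to be helped less. Still, C9-C5 was expected to be stretched further than C8-O7.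

Now the calculation, beginning with the lengths. Take the carbon-carbon bridge bond, with C9-C5 measuring 1.55 Å at the reactant end of the path. The saddle point shows C9-C5 measuring 1.72 Å at the transition state. The forecast of 2.25 Å for C9-C5 is 0.53 Å longer than the calculated value.

The carbon-oxygen bridge bond has C8-O7 measuring 1.46 Å at the reactant end of the path. The saddle point shows C8-O7 measuring 1.94 Å at the transition state. The forecast of 2.05 Å for C8-O7 is 0.11 Å longer than the calculated value and counts as a hit. The forecast that C9-C5 would be stretched further than C8-O7 does not hold.

What state are the bonds in at that point? Here the bond orders are of Wiberg's kind, in the IAO basis and the charges are IAO charges, at B3LYP-D3(BJ)/def2-SVP. The two bridge bonds have a C9-C5 bond order of 0.68 at the transition state and a C8-O7 bond order of 0.44. Within the ring, the drawn double bonds stand at a C1-C6 bond order of 1.69 and a C4-C3 bond order of 1.56. The departing fragment shows an O7-C5 bond order of 1.39.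

How far has the path come? C9-C5 has made 25% of its change in bond order, and C8-O7 has made 51% of its change in bond order. The two breaking bonds have made 38% of their change in bond order on average. The blind forecast that the transition state would be central does not hold: the saddle point is early. Along the path the bonds change in one stage, and along the path C9-C5 lags behind C8-O7.

That leaves the energies. The level is PBE0-D3(BJ)/def2-SVP//B3LYP-D3(BJ)/def2-SVP in the gas phase and the energies are given in electronic energy, unless something else is named; a barrier is counted from the minimum at the reactant end of the path. The whole step comes to a -44.9 kcal/mol reaction energy in electronic energy between the minima at the two ends of the path at PBE0-D3(BJ)/def2-SVP//B3LYP-D3(BJ)/def2-SVP in the gas phase.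

How high is the climb to the saddle point? On the geometries optimised at B3LYP-D3(BJ)/def2-SVP, the saddle point's and those of the minima on both sides, the barrier in electronic energy above the minimum at the reactant end of the path in the gas phase comes to 14.5 kcal/mol at B3LYP-D3(BJ)/def2-SVP, 16.9 kcal/mol at PBE0-D3(BJ)/def2-TZVP, 19.6 kcal/mol at ωB97M-V/def2-TZVP, 18.4 kcal/mol at ωB97X-D/def2-TZVP and 18.4 kcal/mol at PBE0-D3(BJ)/def2-SVP. The blind forecast of 27.0 kcal/mol for the barrier in electronic energy above the minimum at the reactant end of the path at PBE0-D3(BJ)/def2-SVP//B3LYP-D3(BJ)/def2-SVP in the gas phase lies 8.6 kcal/mol over the calculated value.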